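`C/[N+:6]([O-:8])=[CH:7]/C1CC1.FC[C:3]#[CH:5]>>C[N:6]1[O:8][CH:5]=[C:3](CF)[C@@H:7]1C1CC1`

`C=C/[CH:7]=[N+:6](/C)[O-:8].FC[C:3]#[CH:5]>>C=C[C@@H:7]1[N:6](C)[O:8][CH:5]=[C:3]1CF`

The two reactions drawn here belong to one class: read from left to right, each is a 1,3-dipolar cycloaddition of a nitrone to an alkyne.

The single change between the two structures is the group on C7 of the nitrone: the cyclopropyl member carries a three-membered carbon ring there, joined through one ring carbon, and the vinyl member carries a two-carbon group with its own carbon-carbon double bond. The rest of the nitrone is drawn alike in both. C7 bears one hydrogen and is double-bonded to N6, N6 bears a methyl group and a formal positive charge, and O8, singly bonded to N6, bears a formal negative charge. The alkyne partner is also common to both members: a terminal alkyne with a hydrogen on C5 and a fluoromethyl group on C3. Two bonds form, C7-C3 and O8-C5. C7-N6 drops to a single bond, and C3-C5, a triple bond in the alkyne, is a double bond in the product. No bond breaks as drawn. The changed group sits directly on C7, an atom that gains a bond. Each product is a neutral five-membered ring running N6, O8, C5, C3, C7 and back to N6, with the fluoromethyl group on C3 and the methyl group on N6. In it C7 is a stereocentre bearing hydrogen and the cyclopropyl or vinyl group, drawn intact.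

Gaps of 1.0 kcal/mol or less are left uncalled; the geometries come from the gas phase for both media; the two barriers have the same kind of zero: the separated molecules; the numbers compared are electronic energies at B3LYP-D3(BJ)/def2-SVP. The barriers in the gas phase are 3.8 kcal/mol for the cyclopropyl member and 6.9 kcal/mol for the vinyl member: the cyclopropyl member has the lower barrier, by 3.1 kcal/mol. In a conductor-like polarizable continuum model of toluene the calculation gives 6.7 kcal/mol for the cyclopropyl member and 9.6 kcal/mol for the vinyl member: the cyclopropyl member has the lower barrier, by 2.9 kcal/mol. With the change of medium the cyclopropyl member's barrier moves by +2.9 kcal/mol and the vinyl member's by +2.7 kcal/mol; the gap, the vinyl member's barrier less the cyclopropyl member's, goes from +3.1 kcal/mol to +2.9 kcal/mol: a move of 0.2 kcal/mol. For the 334 pairs counted in this class, which 339 reactions make up, the sizes of the moves have these medians: 2.2 kcal/mol for a barrier, 0.2 kcal/mol for a gap; for eight of ten gaps the move is 0.5 kcal/mol or less; among the 224 pairs with a called gap in the gas phase the order is the same in the conductor-like model of toluene for 210, the other way round for none and too close to call for 14; this pair is one of those counted. Where a further pair of the class comes in, the estimate of the gap in the conductor-like model of toluene is the gap in the gas phase, to within 0.5 kcal/mol in eight cases of ten; against a gap's 0.2 kcal/mol, a barrier's own median move is 2.2 kcal/mol: twice as much or more; the 0.5 kcal/mol comes from the spread of the gaps' moves and says nothing of the error of the continuum model. Worked on this pair: a move of 0.2 kcal/mol, within the allowance of 0.5 kcal/mol; the cyclopropyl member has the lower barrier in the gas phase and in the conductor-like model of toluene alike: the order holds.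

How often such an estimate holds was counted on some computed cases of the class; for further cases it may hold less often.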